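Student: How does the three-membered ring in `CN1[C:2](=O)[C:6]1(C)/[CH:4]=[N:7]/N` turn into the five-membered ring of `Cc1cn(N)c(=O)n1C`, and where on the way is the top of the hill?

Tutor: Begin with the bonds. One bond has to be made, N7-C2, and one has to be broken, C2-C6. With the labels written in, the reaction is `CN1[C:2](=O)[C:6]1(C)/[CH:4]=[N:7]/N>>Cn1[c:2](=O)[n:7](N)[cH:4][c:6]1C`. In the starting material C2 is the carbonyl carbon of a ring of three atoms, the other two being the methylated nitrogen and C6. C6 also carries a methyl group and the side chain, in which C4 is doubly bonded to N7 and N7 bears an amino group. In the product C2 has left C6 and is attached to N7, while it keeps its bond to the methylated nitrogen. Count round the new ring: the methylated nitrogen, C2, N7, C4 and C6, five atoms. The carbonyl carbon moves from one end of the C6, C4, N7 chain to the other end. At the transition state the reacting atoms C2, C6, C4 and N7 form a ring of four atoms.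

That leaves open what the drawings cannot tell. Do the two bonds change together or one after the other? Where on the path does the transition state lie, and how do the four atoms stand there? How high is the barrier?

Two conventions are needed for what comes next. On the bonds, bond orders are Wiberg bond orders in the IAO basis. On the energies, unless something else is named, an energy here is an electronic energy at B3LYP-D3(BJ)/def2-SVP in the gas phase, and a barrier is counted from the minimum at the reactant end of the path.

Take the sequence as the opening question. In the calculation, along the path C2-C6 changes before N7-C2.

Now walk along the path from the reactant end and stop at its top. What to look at there is the carbonyl carbon between its old partner and its new one: how long each contact is, and how much bonding each still holds or already holds. The computed path shows that at 36% of the stretch of the path in which the bonds change the electronic energy at B3LYP-D3(BJ)/def2-SVP in the gas phase is 31.7 kcal/mol above the minimum at the reactant end of the path, with N7-C2 at 2.40 Å (bond order 0.18), C2-C6 at 2.10 Å (0.27).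

This stop is the saddle point itself, and the climb to it is the quantity you asked about. The geometry's own level yields a barrier in electronic energy above the minimum at the reactant end of the path at B3LYP-D3(BJ)/def2-SVP in the gas phase that comes to 31.7 kcal/mol. On the same geometries, the second level returns a barrier in electronic energy above the minimum at the reactant end of the path at ωB97M-V/def2-TZVP//B3LYP-D3(BJ)/def2-SVP in the gas phase that comes to 36.0 kcal/mol.

Then go on to the product end of the stretch. Look again at the same two contacts of the carbonyl carbon, and at where the energy stands relative to the starting minimum. Close to the end, at 99% of the stretch of the path in which the bonds change the electronic energy at B3LYP-D3(BJ)/def2-SVP in the gas phase is 16.3 kcal/mol below the minimum at the reactant end of the path, with N7-C2 at 1.51 Å (bond order 0.96), C2-C6 at 2.27 Å (0.01).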